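In `C[C:3](=[O:1])/[CH:2]=[C:6](/C(F)F)[CH3:5]>>C/[C:3]([OH:1])=[CH:2]/[C:6](C(F)F)=[CH2:5]`, which bonds change, and what does the calculation give for the barrier of the step? The bond H5-O1 has to be made and the bond H5-C5 broken. As drawn, from left to right, this step is a [1,5] sigmatropic shift of hydrogen from a methyl group, cis to the carbonyl group, to the oxygen of an enone or enal, giving a dienol. The reactant is a methyl ketone: C3 carries the carbonyl oxygen O1, a methyl group and the alkene carbon C2, which bears one hydrogen and is double-bonded to C6. C6 carries a difluoromethyl group and the methyl carbon C5, and H5 is one of the three hydrogens on C5. C3-O1 drops to a single bond, C2-C3 rises to a double bond, C6-C2 drops to a single bond and C5-C6 rises to a double bond. The product has a new hydroxyl group on C3, O1 bearing the former H5, and C5 is now a methylene end. Gas phase, electronic energies, barriers from the reactant at its lowest located minimum; the geometries come from B3LYP-D3(BJ)/def2-SVP. The barrier of this step: 28.8 kcal/mol at B3LYP-D3(BJ)/def2-SVP; 30.1 kcal/mol at B3LYP-D3(BJ)/def2-TZVP; the move, +1.3 kcal/mol. Over 225 steps of the class, computed alike, that change has a median of +1.1 kcal/mol; its middle eight tenths run from +0.7 kcal/mol to +1.7 kcal/mol: this step lies inside that span. Take the barrier at B3LYP-D3(BJ)/def2-SVP of a next step computed alike and add the median of its class; the barrier at B3LYP-D3(BJ)/def2-TZVP should lie within 0.6 kcal/mol of that: it held in eight of ten or more of these steps. Left as they are, this step's two barriers are 1.3 kcal/mol apart; the sum comes to 29.9 kcal/mol with the median, 0.2 kcal/mol away: within the allowance. This step is itself among the 225 steps counted.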